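Question: from the structures alone, how high is the barrier for the fragmentation `C[CH:7]([C:6]#N)[CH2:4][O:8]N>>C[CH:7]=[CH2:4].N#[C:6][O:8]N`, how long are the two breaking bonds at the transition state, and where does that transition state stand between the two sides?

The forecaster thought of a four-centre shift on seeing the structures. The forecaster pictured the cyano group being handed from carbon to oxygen inside a small ring of reacting atoms. It reasoned that such a ring would be geometrically awkward and electronically poorly matched, so the climb should be a high one. The forecaster judged that the groups would help only in part. The cyano carbon was thought to be a good migrating unit, because it could take up bonding from the oxygen while bound to its old carbon partner. The forecaster argued that the methyl group would give weak support to any positive character at the methylene carbon. It thought that the amino group would make the oxygen a poorer leaving partner. From these reasons the forecaster inferred its value for the barrier.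

On the geometry, the forecaster reasoned that both breaking bonds should be stretched without being severed, since the new bond would have to develop in the same structure. It expected the carbon-carbon bond to be the longer of the two, because such a bond was thought to be intrinsically longer and because the cyano carbon would be the migrating atom. The forecaster assumed that the exchange of bonds would leave the two sides close in energy, so the transition state should be central.

Now the structures themselves. The reactant `C[CH:7]([C:6]#N)[CH2:4][O:8]N` carries the cyano carbon C6 on C7, and C7 is bonded to the methylene carbon C4, which bears O8. The products are `C[CH:7]=[CH2:4]` and `N#[C:6][O:8]N`. Between the two pictures C7-C6 breaks, C4-O8 breaks and O8-C6 forms, while C7-C4 rises to a double bond. The four atoms C7, C4, O8 and C6 make up the ring of reacting atoms at the saddle point.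

The saddle point and the energies are the RGD1 data set's: electronic energies at B3LYP-D3/TZVP in the gas phase, each side as the set optimised it, each molecule on its own. The set assigned the saddle point to this reaction with a trained classifier and reports no path followed from it at a DFT level. Bond orders (Wiberg, IAO basis) and IAO charges are ours, at B3LYP-D3(BJ)/def2-SVP on the set's geometries.

For the geometry of the ring the calculation gives 1.55 Å for O8-C6 and 1.66 Å for C7-C6 and 2.04 Å for C4-O8 at the transition state. The bond orders describe the same picture: the calculation finds O8-C6 with a bond order of 0.70 and C7-C4 with a bond order of 1.24. On the two breaking bonds: the bond order of C4-O8 at the transition state, 0.37, is smaller than that of C7-C6, 0.71. On how far each of them has changed: C4-O8 stands at 62% of its change in bond order at the transition state, and C7-C6 stands at 31% of its change in bond order. On the new bond: O8-C6 stands at 60% of its change in bond order. Over the set of bonds, the three forming and breaking bonds have made 51% of their change in bond order on average, and the calculation assigns a synchronicity of 0.80 at the transition state. The charges in the ring come out as C6 with a charge of 0.22 e at the transition state and O8 with a charge of -0.27 e.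

With the geometry in hand, the energies come next. The calculation gives a 71.8 kcal/mol barrier above the reactant. Between the two sides it gives a reaction energy that comes to 30.2 kcal/mol. At this level the calculation puts the separate products further uphill than the forecaster's guess of two sides close in energy. For the back reaction it gives a 41.6 kcal/mol reverse barrier above the separate products.

The verdicts, item by item. On the barrier: the blind forecast of 55.0 kcal/mol for the barrier lies 16.8 kcal/mol under the calculated value. On the carbon-carbon bond: the blind forecast of 2.10 Å for C7-C6 at the transition state is 0.44 Å longer than the calculated value. On the carbon-oxygen bond: the forecast of 2.00 Å for C4-O8 is 0.04 Å shorter than the calculated value and counts as a hit. On the position of the saddle point: the blind forecast that the transition state would be central holds: the saddle point is central.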